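Look at the drawing first: `[O:7]=[c:1]1[nH:5]c(-c2ccccc2)c(C)n1C1CCN(Cc2ccn(-c3ccc(cc3)C(F)(F)F)c2)CC1.[OH2:9]>>C(c1ccc(cc1)-n1cc(CN2CCC(n3[c:1]([n:5]c(-c4ccccc4)c3C)[OH:7])CC2)cc1)(F)(F)F.[OH2:9]`. The substrate is built on a five-membered ring with two nitrogens. That ring bears a methyl group, a phenyl group and a piperidine ring, and the piperidine nitrogen carries a side chain that holds a pyrrole ring and a phenyl ring with a trifluoromethyl group. On the left of the arrow, N5 carries H5, C1 carries the carbonyl oxygen O7, and H9 sits on the water oxygen O9. On the right, O7 carries the former H9 and O9 carries the former H5. So O7-H9 forms and H5-O9 forms, while N5-H5 breaks and H9-O9 breaks. C1-O7 becomes single. In kind, the step is a proton shift from a nitrogen to the oxygen of the carbonyl group beside it, with water carrying the proton.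

The forecaster saw the drawings, the bonds that change, the method and what was asked, and no number. The forecaster pictured one water bridging N5 and O7. It reasoned that the water would span those two atoms quite well. The forecaster judged the step to be uphill, and it reasoned that the barrier had to exceed that climb. The forecaster argued that in the gas phase nothing would stabilise the charge separation at the transition state. It judged this case to lie toward the upper part of the range for comparable water-assisted shifts. For the geometry, the forecaster expected O7 to take up H9 readily and N5 to hold on to H5 as a good base. It expected H5 to sit near the midpoint between N5 and O9, with N5-H5 stretched and H5-O9 the slightly shorter of the two.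

The source of the energies and geometries is a neural network potential, OrbMol v2. The potential was fitted to ωB97M-V with def2-TZVPD. Electronic energies were corrected by a small network taught on related steps at the potential's target DFT level. Energies come next, and counting starts at the two partners' complex, with gas-phase electronic energy. For the step as drawn there is a barrier that comes to 19.7 kcal/mol; the blind forecast of 24.0 kcal/mol for the barrier turned out 4.3 kcal/mol too high. The balance of the step is a reaction energy of 7.6 kcal/mol between the minima at either end, the products lying together as one complex. The barrier is counted from a single conformer and arrangement of the partners, and a lower one may exist.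

Now the geometry, one hydrogen at a time. Around H9, the water side shows H9-O9 at 0.98 Å at the path's start and then H9-O9 at 1.26 Å at the transition state. The carbonyl side has an O7-H9 length of 1.19 Å at the saddle and O7-H9 at 0.99 Å at the product end. Wiberg bond orders are those of GFN2-xTB. The two bonds around H9 show an O7-H9 bond order of 0.45 at the saddle, beside an H9-O9 bond order of 0.40. For H5 the pair is an N5-H5 bond order of 0.46 and an H5-O9 bond order of 0.43. The carbonyl group comes in with a C1-O7 bond order of 1.26.

Back to the lengths, for H5 on the nitrogen side: the picture gives an N5-H5 distance of 1.01 Å in the path's first minimum and then N5-H5 at 1.25 Å at the saddle point. The guess of 1.28 Å for N5-H5 came out 0.03 Å too long. On the oxygen side of the same hydrogen stand H5-O9 at 0.98 Å at the product end and H5-O9 at 1.25 Å at the saddle. The forecast of 1.22 Å for H5-O9 lay 0.03 Å too short. Zero-point energy is not part of the electronic energies, and a hydrogen moves in this step.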